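In `O=[N+]([O-])c1cccc([C:5]#[CH:6])c1` the triple bond joins C5, which carries the aryl ring with its nitro group meta to the alkyne, to C6, which carries a hydrogen and nothing else. In `Cl[B:2](Cl)[Cl:8]` the boron atom B2 bears three chlorine atoms, one of them labelled Cl8. As drawn, the step runs `O=[N+]([O-])c1cccc([C:5]#[CH:6])c1.Cl[B:2](Cl)[Cl:8]>>O=[N+]([O-])c1cccc(/[C:5](=[CH:6]/[B:2](Cl)Cl)[Cl:8])c1`. As drawn, from left to right, this step is a haloboration of an alkyne, boron and the halogen adding to one side over four centres. Two bonds form, C6-B2 and C5-Cl8, and one breaks, B2-Cl8, while C6-C5 passes from a triple bond to a double bond as drawn. In the product, C5 holds the aryl ring and Cl8, and C6 holds the hydrogen and a boron atom left with two chlorines.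

The saddle point and the minima on both sides were optimised at B3LYP-D3(BJ)/def2-SVP in the gas phase, and every other level in this discussion is a single point on those structures. Two questions are open. How high is the barrier at the level of the optimisation, and what is the reaction energy there? And how far do both numbers differ when the structures stay as they are and only the level changes? The discussion is confined to this one saddle point, and a judgement between levels lies outside what these energies show.

Energies are given in electronic energy at B3LYP-D3(BJ)/def2-SVP in the gas phase and a barrier is counted from the separated molecules, unless something else is named. The optimised saddle point gives a barrier of 10.2 kcal/mol in electronic energy above the separated molecules at B3LYP-D3(BJ)/def2-SVP in the gas phase. The step as a whole carries a reaction energy of -21.4 kcal/mol in electronic energy between the separate, relaxed molecules of the two sides at B3LYP-D3(BJ)/def2-SVP in the gas phase.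

The first single point to take is B3LYP/6-31G(d), whose name carries the same functional on another basis set. It yields a barrier of 14.8 kcal/mol in electronic energy above the separated molecules at B3LYP/6-31G(d)//B3LYP-D3(BJ)/def2-SVP in the gas phase. Beside that barrier stands a reaction energy of -16.2 kcal/mol in electronic energy between the separate, relaxed molecules of the two sides at B3LYP/6-31G(d)//B3LYP-D3(BJ)/def2-SVP in the gas phase. Going from B3LYP-D3(BJ)/def2-SVP to B3LYP/6-31G(d)//B3LYP-D3(BJ)/def2-SVP, in electronic energy in the gas phase, raises the barrier, counted from the separated molecules, by 4.6 kcal/mol.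

The next single point to take is PBE0-D3(BJ)/def2-SVP, whose name carries another functional on the original basis set. The saddle point there gives a barrier of 7.4 kcal/mol in electronic energy above the separated molecules at PBE0-D3(BJ)/def2-SVP//B3LYP-D3(BJ)/def2-SVP in the gas phase. For the two sides, the calculation has a reaction energy of -24.8 kcal/mol in electronic energy between the separate, relaxed molecules of the two sides at PBE0-D3(BJ)/def2-SVP//B3LYP-D3(BJ)/def2-SVP in the gas phase. Going from B3LYP-D3(BJ)/def2-SVP to PBE0-D3(BJ)/def2-SVP//B3LYP-D3(BJ)/def2-SVP, in electronic energy in the gas phase, lowers the barrier, counted from the separated molecules, by 2.8 kcal/mol.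

Then come M06-2X/6-311+G(d,p) and ωB97X-D/6-311+G(d,p), which share one basis set and are taken in turn. The former yields a barrier of 16.1 kcal/mol in electronic energy above the separated molecules at M06-2X/6-311+G(d,p)//B3LYP-D3(BJ)/def2-SVP in the gas phase. Its energy for the whole step is a reaction energy of -17.0 kcal/mol in electronic energy between the separate, relaxed molecules of the two sides at M06-2X/6-311+G(d,p)//B3LYP-D3(BJ)/def2-SVP in the gas phase. Going from B3LYP-D3(BJ)/def2-SVP to M06-2X/6-311+G(d,p)//B3LYP-D3(BJ)/def2-SVP, in electronic energy in the gas phase, raises the barrier, counted from the separated molecules, by 5.9 kcal/mol. The latter yields a barrier of 14.1 kcal/mol in electronic energy above the separated molecules at ωB97X-D/6-311+G(d,p)//B3LYP-D3(BJ)/def2-SVP in the gas phase. Alongside it stands a reaction energy of -18.2 kcal/mol in electronic energy between the separate, relaxed molecules of the two sides at ωB97X-D/6-311+G(d,p)//B3LYP-D3(BJ)/def2-SVP in the gas phase. Going from B3LYP-D3(BJ)/def2-SVP to ωB97X-D/6-311+G(d,p)//B3LYP-D3(BJ)/def2-SVP, in electronic energy in the gas phase, raises the barrier, counted from the separated molecules, by 3.9 kcal/mol.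

The remaining level is ωB97M-V/def2-TZVP. Its single point gives a barrier of 14.6 kcal/mol in electronic energy above the separated molecules at ωB97M-V/def2-TZVP//B3LYP-D3(BJ)/def2-SVP in the gas phase. For the whole step it gives a reaction energy of -17.6 kcal/mol in electronic energy between the separate, relaxed molecules of the two sides at ωB97M-V/def2-TZVP//B3LYP-D3(BJ)/def2-SVP in the gas phase. Going from B3LYP-D3(BJ)/def2-SVP to ωB97M-V/def2-TZVP//B3LYP-D3(BJ)/def2-SVP, in electronic energy in the gas phase, raises the barrier, counted from the separated molecules, by 4.4 kcal/mol.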